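`CC(C)(CN)[CH2:9][CH:5]=O`

An aldehyde carbon, C5, and the methylene carbon next to it, C9, are the two carbons at work in `CC(C)(CN)[CH2:9][CH:5]=O>>CC(C)(CN)[CH:9]=[C:5]=O.[H][H]`. Its class: steps of two public data sets, computed anew, in which bonds between the same elements form, break and change their order in the same pattern.

What sits on each reacting atom in the reactant, `CC(C)(CN)[CH2:9][CH:5]=O`? C5 carries the carbonyl oxygen, the hydrogen H5 and C9. C9 carries H9, another hydrogen that no bond change touches, and a quaternary carbon. That quaternary carbon bears two methyl groups and an aminomethyl group, whose nitrogen is a primary amine. The amine and the methyl groups have no bond among those that change. The molecule is neutral, with no formal charge on any atom.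

Which bonds change? H5 and H9 stand on neighbouring carbons, and two bonds to hydrogen break: C5-H5 and C9-H9. One bond forms, H9-H5, joining the two hydrogens to each other. C9-C5 rises to a double bond. All of this belongs to one step, which takes one molecule to two.

What do the reacting atoms form at the saddle point? There, C5, C9, H9 and H5 form a ring of four atoms.

What is new in the products? The organic product, `CC(C)([CH:9]=[C:5]=O)CN`, is a ketene, and it keeps all six carbons of the reactant. C5 now bears double bonds to C9 and to the oxygen, and no hydrogen. C9 now bears a single hydrogen beside the quaternary carbon. The other product, `[H][H]`, is dihydrogen, built from H5 and H9.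

Counted from the minimum at the reactant end of the path: electronic energies, gas phase, geometries from B3LYP-D3(BJ)/def2-SVP throughout. -0.2 kcal/mol: by so much this step's barrier moves from B3LYP/def2-SVP, 83.8 kcal/mol, to B3LYP-D3(BJ)/def2-SVP, 83.6 kcal/mol. For that change the class's median is -0.6 kcal/mol over 89 steps computed alike; eight of ten lie between -1.2 kcal/mol and -0.2 kcal/mol; this step lies at the upper edge of that span. A next step of this class computed alike: its barrier at B3LYP/def2-SVP plus the class's median, give or take 0.6 kcal/mol, is what to expect at B3LYP-D3(BJ)/def2-SVP: it held in eight of ten or more of these steps. For this step the sum is 83.2 kcal/mol and the barrier at B3LYP-D3(BJ)/def2-SVP 83.6 kcal/mol: 0.4 kcal/mol apart, within the allowance; without the median added the miss is 0.2 kcal/mol; this step is one of the 89 steps counted.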